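What can we say about this barrier before anything is computed for this molecule? Let us start with the drawings on the board. The reactant is `C[C:2](C)([N+:3](=O)[O-])[CH2:9][OH:4]` and the product is `C[C:2](C)([OH:4])[CH2:9][N+:3](=O)[O-]`. C2 carries two methyl groups and the nitro nitrogen N3, and its neighbour C9 is a methylene carbon that bears the hydroxyl oxygen O4. In the product the two substituents have changed places: O4 now sits on C2, and N3 sits on C9. So C9-N3 forms and C2-O4 forms, while C9-O4 breaks and C2-N3 breaks. The four reacting atoms C2, N3, C9 and O4 make a ring of four atoms at the transition state. The carbon skeleton itself is drawn the same on both sides.

We have relatives of this swap to lean on, and we need to say which ones. The members of the class share this much: C9-N3 and C2-O4 form, and C9-O4 and C2-N3 break, from one reactant molecule, in the RGD1 data set, computed anew at B3LYP-D3(BJ)/def2-SVP. Nothing else is shared by rule. The numbers of the class are counted over the 52 reactions of this class from the RGD1 data set that we have computed anew, each with a path of our own that joins its two ends.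

Before we borrow a number, we fix our conventions: barriers are counted from the minimum at the reactant end of the path; unless something else is named they are given in electronic energy, in the gas phase, at ωB97M-V/def2-TZVP//B3LYP-D3(BJ)/def2-SVP. How close does such borrowing come among the relatives themselves? The test yields a mean absolute error of 4.8 kcal/mol for the card's own estimate of the barrier in electronic energy (the median of the other members), each member left out in turn. Counted another way, for 31% of the members the left-out estimate lies within two kcal/mol of the calculated barrier.

Now the anchor. The card has a median barrier of the class of 80.5 kcal/mol in electronic energy above the minimum at the reactant end of the path. Beside it stands a median reaction energy of the class of 0.1 kcal/mol in electronic energy.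

What does that give for our nitro alcohol? Here we can write the result straight onto the board: the class card's estimate of 80.6 kcal/mol for the barrier in electronic energy above the minimum at the reactant end of the path at ωB97M-V/def2-TZVP//B3LYP-D3(BJ)/def2-SVP in the gas phase, made without this reaction, came out 7.1 kcal/mol too high. For the molecule itself, the path has a 73.5 kcal/mol barrier in electronic energy above the minimum at the reactant end of the path at ωB97M-V/def2-TZVP//B3LYP-D3(BJ)/def2-SVP in the gas phase. Between the two ends we find a reaction energy of -1.4 kcal/mol in electronic energy between the minima at the two ends of the path at ωB97M-V/def2-TZVP//B3LYP-D3(BJ)/def2-SVP in the gas phase.

Now the geometry of the four-atom ring. What do the relatives look like at their saddle points? Among them we have a median C9-O4 length of 2.32 Å at the transition states of the class, along with a 10th-percentile C9-N3 length of 1.56 Å and a 90th-percentile C2-N3 length of 2.30 Å. We take the two bonds to nitrogen next. For the new one, the class card's estimate of 1.69 Å for C9-N3 at the transition state, made without this reaction, came out 0.58 Å too short. For the old one, the class card's estimate of 1.68 Å for C2-N3 at the transition state, made without this reaction, came out 0.88 Å too short. Then the two bonds to oxygen. On the side of C2, the class card's estimate of 2.27 Å for C2-O4 at the transition state, made without this reaction, came out 0.39 Å too long, and on the side of C9, the class card's estimate of 2.32 Å for C9-O4 at the transition state, made without this reaction, came out 0.60 Å too long. The optimised saddle point of our own molecule shows lengths of 2.27 Å for C9-N3 and 1.88 Å for C2-O4 and 1.72 Å for C9-O4 and 2.56 Å for C2-N3 at the transition state. How does O4 stand between its two carbons? In this structure, C9-O4 at the transition state, 1.72 Å, is shorter than C2-O4, 1.88 Å.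

Lengths are one measure, and the progress of the bonds is another; for that, by bond order is meant the Wiberg bond order in the IAO basis, at B3LYP-D3(BJ)/def2-SVP. Where along the path does the saddle point lie? By this measure, the transition state is central. Which of the two partners on C2 has moved further? We write down that C2-N3 is further along than C2-O4 at the transition state. And for the nitrogen between its two carbons, at the transition state, C9-N3 is less advanced than C2-N3.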